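What could the forecaster see, and what could it not? It could see the structures, the bonds that change and what was asked; it could see no number of the calculation. The reaction as drawn is `[CH3:3][OH:1].Cc1cccc(/[CH:5]=[N:8]/C)c1>>[CH2:3]=[O:1].Cc1cccc([CH2:5][NH:8]C)c1`. The step drawn here, read from left to right, is an uncatalysed transfer of two hydrogens from an alcohol to an imine. Partner A is `[CH3:3][OH:1]`, which bears O1, C3, H3 and H1, and partner B is `C/[N:8]=[CH:5]/c1cccc(C)c1`, which bears C5 and N8. Read off the drawing, H3 must leave C3 for C5, and H1 must leave O1 for N8. C3-O1 rises to a double bond, and C5-N8 drops to a single bond.

What would a reader of structures alone make of this? The forecaster reasoned that with no catalyst present both hydrogens must move in a single cyclic arrangement. It reasoned that partner A should be a poor hydride donor and that C5 should be an indifferent hydride acceptor. From these points the forecaster inferred its figure for the barrier. The forecaster judged the proton side easier, with a good base on nitrogen and an acidic hydroxyl proton. H1 was expected to stand roughly midway between O1 and N8, still slightly closer to O1. The forecaster reasoned that the trade of bonds would be close to thermoneutral, and that the transition state should sit near the middle of the path.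

Each of those claims needs a number, and the first thing to establish is whether a saddle point exists at all. The optimised structure has a single imaginary frequency of 895i cm-1.

Now the hydrogen between the two heteroatoms. What must be known here is the stretch on the oxygen side. The path opens with O1-H1 measuring 0.98 Å at the reactant end of the path, and the saddle point has O1-H1 measuring 1.48 Å at the transition state. The forecast of 1.18 Å for O1-H1 is 0.30 Å shorter than the calculated value. And the nitrogen side? The product has H1-N8 measuring 1.02 Å at the product end of the path, against H1-N8 measuring 1.09 Å at the transition state. The forecast of 1.32 Å for H1-N8 is 0.23 Å longer than the calculated value.

What of the second hydrogen, H3? The reactant has H3-C3 measuring 1.11 Å at the reactant end of the path, and the saddle point has H3-C3 measuring 1.29 Å at the transition state. Toward C5 the saddle point shows H3-C5 measuring 1.52 Å, and the product shows H3-C5 measuring 1.11 Å at the product end of the path.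

Lengths are one measure, and a sceptic wants a second. By bond order is meant the Wiberg bond order in the IAO basis, by charge the IAO charge, at B3LYP-D3(BJ)/def2-SVP. The bond order of O1-H1 at the transition state, 0.21, is smaller than that of H3-C3, 0.57, and the bond order of H1-N8 at the transition state, 0.68, is larger than that of H3-C5, 0.34. The saddle point also has a C3-O1 bond order of 1.36 at the transition state and a C5-N8 bond order of 1.35.

How far has each of the four bonds come? O1-H1 has covered 75% of the way to its product bond order, and H1-N8 has covered 74% of the way to its product bond order. H3-C3 has covered 40% of the way to its product bond order, and H3-C5 has covered 36% of the way to its product bond order. The four forming and breaking bonds have made 56% of their change in bond order on average. The blind forecast that the transition state would be central holds: the saddle point is central.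

A static structure leaves open what moves as it crosses the saddle, so the imaginary mode has to be asked as well. H3-C5 makes up 41% of the stretching of the four forming and breaking bonds in the imaginary mode, and H3-C3 makes up 29% of the stretching of the four forming and breaking bonds in the imaginary mode. O1-H1 makes up 23% of the stretching of the four forming and breaking bonds in the imaginary mode, and H1-N8 makes up 6% of the stretching of the four forming and breaking bonds in the imaginary mode. Is there any intermediate stop along the way? Along the path the bonds change in one stage.

How much charge crosses between the two molecules? Partner A has taken up 0.04 e of charge at the transition state, and partner B has given up 0.04 e of charge at the transition state. Which pair of frontier orbitals stands closer? The gap from the HOMO of partner B to the LUMO of partner A at B3LYP-D3(BJ)/def2-SVP, 7.9 eV, is larger than the gap from the HOMO of partner A to the LUMO of partner B at B3LYP-D3(BJ)/def2-SVP, 6.0 eV.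

Energies come next. The level is ωB97M-V/def2-TZVP//B3LYP-D3(BJ)/def2-SVP in the gas phase and the energies are given in enthalpy, unless something else is named; a barrier is counted from the complex of the two partners. What does it cost to bend each molecule into its saddle-point shape? The electronic distortion energy of partner B at B3LYP-D3(BJ)/def2-SVP in the gas phase, 11.5 kcal/mol, is smaller than that of partner A, 79.1 kcal/mol. Against that stands an electronic interaction energy of -69.8 kcal/mol between the two distorted partners at the transition state at B3LYP-D3(BJ)/def2-SVP in the gas phase.

What is the balance of the step from one end to the other? The calculation has a reaction energy in enthalpy between the minima at the two ends of the path at ωB97M-V/def2-TZVP//B3LYP-D3(BJ)/def2-SVP in the gas phase that comes to 5.5 kcal/mol. At this level and between these minima, the step is more endothermic than the forecaster's guess of close to thermoneutral.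

Does a surrounding continuum move the climb? Going from the gas phase to the SMD (solvation model based on density) continuum model of acetonitrile at B3LYP-D3(BJ)/def2-SVP, in electronic energy, moves the barrier, counted from the separated molecules, by 0.6 kcal/mol, which counts as about the same. Going from the gas phase to the SMD (solvation model based on density) continuum model of toluene at B3LYP-D3(BJ)/def2-SVP, in electronic energy, moves the barrier, counted from the separated molecules, by 0.3 kcal/mol, which counts as about the same.

The last question is the height of the climb itself, and how much it depends on the functional and basis chosen. The barrier in enthalpy above the complex of the two partners in the gas phase, always with the saddle point and the minima on both sides as optimised at B3LYP-D3(BJ)/def2-SVP, comes to 31.1 kcal/mol at B3LYP-D3(BJ)/def2-SVP, 35.8 kcal/mol at M06-2X/def2-TZVP, 34.2 kcal/mol at ωB97X-D/6-311+G(d,p), 34.4 kcal/mol at ωB97X-D/def2-TZVP and 35.9 kcal/mol at ωB97M-V/def2-TZVP. The blind forecast of 38.0 kcal/mol for the barrier in enthalpy above the complex of the two partners at ωB97M-V/def2-TZVP//B3LYP-D3(BJ)/def2-SVP in the gas phase lies 2.1 kcal/mol over the calculated value.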